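`C[C:6](=O)[C:1](=[O:4])[NH2:7]`

A: Begin with the bonds. C6-O4 forms and C6-C1 breaks. The acetyl carbon C6 leaves the amide carbon C1 and ends up on the oxygen O4 that C1 carries.

B: Show me both ends as drawn.

A: The reactant is `C[C:6](=O)[C:1](=[O:4])[NH2:7]`, the product `C[C:6](=O)[O+:4]=[C-:1][NH2:7]`. In the reactant C1 holds three neighbours: C6, O4 and N7. In the product it holds only O4 and N7, and it is drawn with a negative formal charge next to a positive one on O4.

B: So the acetyl group shifts from one atom to its neighbour. Which atoms close a ring at the saddle point?

A: C6, C1 and O4 make a three-membered ring there. N7 stands outside that ring, attached to C1.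

B: The amino group keeps both hydrogens?

A: Yes, N7 is drawn alike on both sides, and the methyl group and the acetyl oxygen are untouched as well.

B: Then the questions. How high is the barrier of such a shift? How much energy separates the two ends of the path? And how does each number depend on the level chosen?

A: A convention comes before any energy: barriers are counted from the minimum at the reactant end of the path; unless something else is named they are given in electronic energy, in the gas phase, at B3LYP-D3(BJ)/def2-SVP.

B: Good. Take the geometry's own level to start.

A: For the climb to the saddle point the calculation finds a barrier of 59.5 kcal/mol in electronic energy above the minimum at the reactant end of the path at B3LYP-D3(BJ)/def2-SVP in the gas phase. Across the whole step it comes to a 39.5 kcal/mol reaction energy in electronic energy between the minima at the two ends of the path at B3LYP-D3(BJ)/def2-SVP in the gas phase.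

B: Now the single points on those optimised structures, one level at a time.

A: One of them yields a barrier of 57.3 kcal/mol in electronic energy above the minimum at the reactant end of the path at M06-2X/def2-TZVP//B3LYP-D3(BJ)/def2-SVP in the gas phase. Set against the starting level, in electronic energy in the gas phase, the change from B3LYP-D3(BJ)/def2-SVP to M06-2X/def2-TZVP//B3LYP-D3(BJ)/def2-SVP lowers the barrier, counted from the minimum at the reactant end of the path, by 2.2 kcal/mol.

B: And its value for the product end?

A: There we have a 35.5 kcal/mol reaction energy in electronic energy between the minima at the two ends of the path at M06-2X/def2-TZVP//B3LYP-D3(BJ)/def2-SVP in the gas phase.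

B: The remaining level?

A: Its single points put the step at a 35.8 kcal/mol reaction energy in electronic energy between the minima at the two ends of the path at ωB97M-V/def2-TZVP//B3LYP-D3(BJ)/def2-SVP in the gas phase, and the saddle point stands at a barrier of 57.2 kcal/mol in electronic energy above the minimum at the reactant end of the path at ωB97M-V/def2-TZVP//B3LYP-D3(BJ)/def2-SVP in the gas phase.

B: What is the shift there?

A: As for that, in electronic energy in the gas phase, the change from B3LYP-D3(BJ)/def2-SVP to ωB97M-V/def2-TZVP//B3LYP-D3(BJ)/def2-SVP lowers the barrier, counted from the minimum at the reactant end of the path, by 2.2 kcal/mol.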